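Which groups sit on the reacting atoms, and which merely sit near them? The dienophile `O=C1C=CC(=O)C(Br)=C1` meets two dienes, `C=C/C=C/F` and `C=C/C=C/C`. In the labelled reaction `F/[CH:4]=[CH:5]/[CH:7]=[CH2:1].O=C1C=C(Br)C(=O)[CH:3]=[CH:9]1>>O=C1C=C(Br)C(=O)[C@@H:3]2[CH2:1][CH:7]=[CH:5][C@H:4](F)[C@H:9]12`, C1 is the bare methylene end of the diene and C4 is the end that bears fluorine. The partner `C/[CH:4]=[CH:5]/[CH:7]=[CH2:1].O=C1C=C(Br)C(=O)[CH:3]=[CH:9]1>>C[C@@H:4]1[CH:5]=[CH:7][CH2:1][C@@H:3]2C(=O)C(Br)=CC(=O)[C@H:9]12` has a methyl group on C4 and differs in nothing else. C3 and C9 are ring carbons of the dienophile, each bonded to a carbonyl carbon. The bromine stands on another ring carbon, bonded to neither C3 nor C9. Bonds C1-C3 and C4-C9 form, C3-C9, C1-C7 and C4-C5 drop to single bonds and C7-C5 rises to a double bond. The varied group therefore stands on an atom that gains a bond.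

What would one expect from these structures alone? The forecaster reasoned that the methyl group would act as a mild donor and would raise the diene's highest occupied orbital toward the dienophile's empty orbital. The forecaster argued that fluorine would withdraw strongly through its bond despite weak donation from its lone pairs. It expected that occupied orbital to stay where it was or to sit slightly lower. The fluoro diene should then be less nucleophilic than the methyl diene. The forecaster expected a penalty from the size of the methyl group, and it judged that penalty to be smaller than the electronic gain. The forecaster concluded that the methyl member would have the lower barrier, and it guessed a figure for the gap.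

The level here is ωB97M-V/def2-TZVP//B3LYP-D3(BJ)/def2-SVP in the gas phase and the kind of energy electronic energy, save where another is named; a barrier is measured from the separated molecules. As to the ordering of the two members, the blind forecast that the methyl member would have the lower barrier holds: the barrier in electronic energy above the separated molecules at ωB97M-V/def2-TZVP//B3LYP-D3(BJ)/def2-SVP in the gas phase for the fluoro member, 13.3 kcal/mol, is higher than that for the methyl member, 10.8 kcal/mol. The blind forecast of 1.5 kcal/mol for the gap by which the methyl member would lie below the other, both barriers taken in electronic energy above the separated molecules at ωB97M-V/def2-TZVP//B3LYP-D3(BJ)/def2-SVP in the gas phase, came out 1.0 kcal/mol too small, which counts as a hit. With C4 as the one site of change, the barrier in electronic energy above the separated molecules at ωB97M-V/def2-TZVP//B3LYP-D3(BJ)/def2-SVP in the gas phase of the fluoro member lies 2.5 kcal/mol above that of the methyl member.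

A barrier alone leaves the transition states unexamined, and their terms need fixing before anything is compared: the charges are IAO charges and the bond orders are of Wiberg's kind, in the IAO basis, at B3LYP-D3(BJ)/def2-SVP. Where on the path do the two members stand? The transition state is early in both members.

The group stands on C4. What charge does that atom carry? In the calculation, the charge on C4 at the transition state of the fluoro member, 0.20 e, is more positive than that at the transition state of the methyl member, -0.06 e.

Next come the two forming bonds, C4-C9 at the substituted end and C1-C3 at the bare end. How evenly do they change? The computed answer is that the synchronicity at the transition state of the methyl member, 0.81, is smaller than that at the transition state of the fluoro member, 0.91. Among the remaining quantities, the two members are about the same in the mean share of their change in bond order that the two forming bonds have made, the charge on C1, the charge on C3 and the charge on C9, all at the transition state.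

Where does the step end? The calculation finds that the reaction energy in electronic energy between the separate, relaxed molecules of the two sides at ωB97M-V/def2-TZVP//B3LYP-D3(BJ)/def2-SVP in the gas phase for the methyl member, -42.4 kcal/mol, is higher than that for the fluoro member, -45.7 kcal/mol.

A sceptic still has to ask how far the effect on the barrier hangs on the method used for the energies. For the geometry's own method, the barrier in electronic energy above the separated molecules at B3LYP-D3(BJ)/def2-SVP in the gas phase for the methyl member, 3.7 kcal/mol, is lower than that for the fluoro member, 6.4 kcal/mol.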